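Start with the groups. In `CC(=O)O[C:1]([CH:2]=[CH2:3])=[CH2:7]` an acetoxy group hangs through its oxygen on C1. C1 has two carbon neighbours: C7, a methylene end joined to it by a double bond, and C2, which carries one hydrogen and is double-bonded to C3, the second methylene end. So the diene runs C7, C1, C2, C3, and its one substituent stands on the inner carbon C1. C2, C3 and C7 carry only hydrogens.

In `O=C[C:4](Br)=[CH2:8]` the alkene is C4 and C8. C4 carries a bromine atom and a formyl group, both on the same carbon. C8 is a plain methylene end, with hydrogens only.

Now the reaction as drawn. C3-C8 forms, and C7-C4 forms, so two new bonds tie the two methylene ends of the diene to the two alkene carbons. In the same step C2-C1 rises to a double bond, C3-C2 drops to a single bond, C1-C7 drops to a single bond, and C8-C4 drops to a single bond. At the transition state the reacting atoms form a ring of six atoms; it is endo, with the diene s-cis.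

The product is `CC(=O)O[C:1]1=[CH:2][CH2:3][CH2:8][C@:4](Br)(C=O)[CH2:7]1`, a six-membered carbon ring that runs C1, C2, C3, C8, C4, C7 and back to C1. The acetoxy group stays on C1, which now stands in the ring's one double bond. C4 has become a stereocentre with four different neighbours: bromine, the formyl group, C7 and C8. C3, C7 and C8 are ring methylenes, and C7 is the one ring carbon that separates C1 from C4.

As drawn, this reaction is a Diels-Alder reaction; a card of that class is counted over 43 such reactions that we have computed ourselves, each with a path that joins its two ends; all of them are computed here along the path that puts the dienophile's carbonyl, cyano or nitro group endo (under the diene, towards its two inner carbons) and places the carbon that bears it 1,3 to the diene's substituted carbon on the new ring, and pair a 2-substituted open-chain diene with a 1,1-disubstituted alkene. A barrier counts from the separated molecules; all energies are electronic, at ωB97M-V/def2-TZVP//B3LYP-D3(BJ)/def2-SVP in the gas phase. On the card the middle eight tenths of the barriers run from 14.4 kcal/mol to 19.2 kcal/mol, around a median of 16.9 kcal/mol. Tried on its own members, each left out in turn, the median of the others misses the calculated barrier by 1.6 kcal/mol on the mean; 63% of these estimates lie within two kcal/mol. For this reaction the estimate, the median of the other members, is 17.0 kcal/mol. Computed for this reaction itself, the barrier is 14.3 kcal/mol. Among the card's barriers this one lies at the lower edge of the span that holds eight of ten. The estimate came out 2.7 kcal/mol too high, a miss larger than the card's mean error of 1.6 kcal/mol. At the saddle point, C3-C8: between 1.98 Å and 2.11 Å in eight of ten of the card's reactions, 2.04 Å by the card's estimate, 1.98 Å in the calculation; C7-C4: between 2.44 Å and 2.68 Å in eight of ten of the card's reactions, 2.54 Å by the card's estimate, 2.71 Å in the calculation. By how far its bonds have changed, this is an early transition state.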